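The bonds I have to make, read from `Cl[C:4]#[N+:9][O-:1].C[C:6](C)=[N:7]C1CC1>>C[C:6]1(C)[O:1][N:9]=[C:4](Cl)[N:7]1C1CC1`, are C4-N7 and O1-C6. Two bonds form. C4-N9 is drawn triple on the left and double on the right. N7-C6 drops to a single bond. Chlorine stays on C4, the cyclopropyl group stays on N7, and the two methyl groups stay on C6. The formal charges on N9 and O1 are gone on the right. Going round the new ring, I read O1, N9, C4, N7, C6: five atoms.

The step drawn here, read from left to right, is a 1,3-dipolar cycloaddition of a nitrile oxide to an imine.

Now I ask three things. How high is the saddle point between these two ends? From where do I count it? What becomes of the number when only the level of theory changes?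

I fix my terms now: unless the sentence names something else, read every energy as electronic energy at ωB97M-V/def2-TZVP on geometries from B3LYP-D3(BJ)/def2-SVP in the gas phase and every barrier as measured from the separated molecules. With that settled, the calculation finds a barrier that comes to 6.3 kcal/mol above the separated molecules, in electronic energy at ωB97M-V/def2-TZVP//B3LYP-D3(BJ)/def2-SVP in the gas phase.

The path also has a minimum at its reactant end, the complex of the two partners. I count again from there. The same saddle point now stands at a barrier that comes to 12.1 kcal/mol above the complex of the two partners, in electronic energy at ωB97M-V/def2-TZVP//B3LYP-D3(BJ)/def2-SVP in the gas phase.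

How far apart do the two starting points lie? Counted from the complex of the two partners the barrier in electronic energy at B3LYP-D3(BJ)/def2-SVP in the gas phase is 7.9 kcal/mol higher than counted from the separated molecules. Keep basis-set superposition in mind: with a double-zeta basis, partners that sit close use each other's basis functions, so the complex and the saddle point both come out a few kcal/mol too low relative to the separated molecules.

Next I hold the structures still and change one thing alone, the level. With the saddle point and the minima on both sides kept as optimised at B3LYP-D3(BJ)/def2-SVP, the barrier in electronic energy above the separated molecules in the gas phase comes to 2.0 kcal/mol at B3LYP-D3(BJ)/def2-SVP, 8.8 kcal/mol at B3LYP/6-31G(d), 5.2 kcal/mol at M06-2X/6-311+G(d,p), 5.3 kcal/mol at ωB97X-D/6-311+G(d,p) and 6.3 kcal/mol at ωB97M-V/def2-TZVP.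

I take the shifts against the geometry's own level one at a time. From B3LYP-D3(BJ)/def2-SVP to B3LYP/6-31G(d)//B3LYP-D3(BJ)/def2-SVP the barrier, counted from the separated molecules, rises by 6.8 kcal/mol; both barriers are in electronic energy in the gas phase. Next, from B3LYP-D3(BJ)/def2-SVP to M06-2X/6-311+G(d,p)//B3LYP-D3(BJ)/def2-SVP the barrier, counted from the separated molecules, rises by 3.2 kcal/mol; both barriers are in electronic energy in the gas phase. The third one I can state is this: from B3LYP-D3(BJ)/def2-SVP to ωB97X-D/6-311+G(d,p)//B3LYP-D3(BJ)/def2-SVP the barrier, counted from the separated molecules, rises by 3.3 kcal/mol; both barriers are in electronic energy in the gas phase.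

One question remains: where does the step lead, once the ring has closed?

The step shows a reaction energy of -52.0 kcal/mol between the minima at the two ends of the path, in electronic energy at ωB97M-V/def2-TZVP//B3LYP-D3(BJ)/def2-SVP in the gas phase.

It also shows a reaction energy of -43.2 kcal/mol between the minima at the two ends of the path, in electronic energy at B3LYP-D3(BJ)/def2-SVP in the gas phase.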